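The reactant `C1=[N:4][C@H:8]2[CH2:9][C@H:7]2CO1` is a cyclopropane fused to a six-membered ring. C8, C9 and C7 make up the three-membered ring. C8 also carries the ring nitrogen N4, which is doubly bonded to a carbon that bears the ring oxygen. C7 carries the methylene group that leads to that oxygen, and C9 is a plain methylene.

What has to happen on the way to `C(OC[CH:7]=[CH2:9])=[N+:4]=[CH-:8]`? C9-C8 breaks and C7-C8 breaks, so C8 leaves the small ring and stays attached to N4 alone. C9-C7 rises to a double bond, and N4-C8 rises to a double bond. The six-membered ring opens in the same step, and what remains is an open chain with an allyl ether at one end and a formally charged nitrogen and carbon at the other. The reacting atoms at the transition state form a ring of three.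

What would one expect from the structures alone? The forecaster reasoned that a reactive carbon at C8 should be costly to make, so that the step should run uphill and the transition state should be late. The forecaster argued that C7 is the more substituted carbon, so it expected C7-C8 to change before C9-C8. From that uneven loosening the forecaster inferred that the path would run in two stages through one transition state. The forecaster thought that the nitrogen next to C8 and the opening of the small ring should ease the cost of the extrusion, and it guessed the barrier on those grounds.

Two conventions come before the numbers: the bond orders are of Wiberg's kind, in the IAO basis and the charges are IAO charges. Further, energies are given in electronic energy at B3LYP-D3(BJ)/def2-SVP in the gas phase, unless something else is named, and a barrier is counted from the minimum at the reactant end of the path.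

Where does the top of the path lie, and how do the two bonds to C8 stand there? The calculation gives that at 68% of the stretch of the path in which the bonds change the electronic energy at B3LYP-D3(BJ)/def2-SVP in the gas phase is 59.6 kcal/mol above the minimum at the reactant end of the path, with C9-C8 at 2.25 Å (bond order 0.25), C7-C8 at 2.55 Å (0.18). On the location of that point, the blind forecast that the transition state would be late holds: judged by how far the bond changes have come, the transition state is late.

How high is the climb? The calculation gives a barrier of 59.6 kcal/mol in electronic energy above the minimum at the reactant end of the path at B3LYP-D3(BJ)/def2-SVP in the gas phase. A second level on the same geometry gives a barrier of 65.8 kcal/mol in electronic energy above the minimum at the reactant end of the path at ωB97M-V/def2-TZVP//B3LYP-D3(BJ)/def2-SVP in the gas phase. On the height, the blind forecast of 42.0 kcal/mol for the barrier in electronic energy above the minimum at the reactant end of the path at B3LYP-D3(BJ)/def2-SVP in the gas phase came out 17.6 kcal/mol too low.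

Do the two bonds to C8 go one by one? By the calculation, C7-C8 is half changed at 42% of the stretch of the path in which the bonds change, and C9-C8 is half changed at 53% of that stretch. On the sequence, the blind forecast that C7-C8 would change before C9-C8 along the path has the numbers leaning in its favour: they put C7-C8 ahead, though not by enough on every measure for a firm call.

Does the path pause between them? On its shape, the forecast that the path would run in two stages does not hold: the path has a single stage.

What is left of the bonds to C8 near the product end of the stretch, and what is the energy there? The calculation gives that at 96% of the stretch of the path in which the bonds change the electronic energy at B3LYP-D3(BJ)/def2-SVP in the gas phase is 57.1 kcal/mol above the minimum at the reactant end of the path, with C9-C8 at 2.65 Å (bond order 0.07), C7-C8 at 2.86 Å (0.05).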